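`FC(F)(F)OC[C:6](COC(F)(F)F)=[O+:8][O-:3].C[OH:9]>>C[O:9][C:6](COC(F)(F)F)(COC(F)(F)F)[O:8][OH:3]`

`C[C:6](C)=[O+:8][O-:3].C[OH:9]>>C[C:6](C)([O:8][OH:3])[O:9]C`

The pair shown is made of two reactions of a single class: from left to right as drawn, an addition of the O-H bond of a single water or alcohol molecule across a carbonyl oxide, computed in the gas phase each time.

Same reacting core in both reactions, and the same partner, methanol. On the left-hand side of the trifluoromethoxy member and of the hydrogen member stand two separate molecules: methanol, whose hydroxyl is made of O9 and H9, and a carbonyl oxide, in which C6 is double-bonded to O8 and O8 carries O3. O8 bears a formal plus charge, O3 a formal minus charge. On the right-hand side of each stands one neutral molecule, with both formal charges gone.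

Reading the bonds across: C6-O9 forms, and O3-H9 forms. O9-H9 is lost. C6-O8 drops to a single bond. C6 therefore ends up with a methoxy group through O9 and a chain running through O8 and O3 to H9.

Now the one changed group. In the trifluoromethoxy member, each of the two carbons bonded to C6 carries a trifluoromethoxy group, through that group's own oxygen. In the hydrogen member, a hydrogen atom stands in that place, which makes those two carbons methyl carbons. The change occurs twice in the molecule. The group stands on no atom whose bonds change, and next to none: one carbon lies between its oxygen and C6. It sits further off, at that same place on the left-hand and right-hand sides.

Which member has the lower, that is the more negative, reaction energy is said only for differences above 1.0 kcal/mol; reactants and products keep the structures optimised at B3LYP-D3(BJ)/def2-SVP, at whichever level their energy is computed; right-hand side less left-hand side, taken between the separate, relaxed molecules of the two sides: that is either member's reaction energy; what is compared throughout is the electronic reaction energy in the gas phase.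

At B3LYP/def2-SVP the trifluoromethoxy member shows a reaction energy of -46.7 kcal/mol, the hydrogen member one of -39.2 kcal/mol; the difference comes to 7.5 kcal/mol, and the lower value belongs to the trifluoromethoxy member.

At B3LYP-D3(BJ)/def2-SVP, -50.5 kcal/mol is computed as the reaction energy of the trifluoromethoxy member, -43.7 kcal/mol as that of the hydrogen member: the trifluoromethoxy member is lower in reaction energy by 6.8 kcal/mol.

On paper, the hydrogen member's reaction forwards and the trifluoromethoxy member's backwards add up to an exchange, whose energy is the hydrogen member's reaction energy less the trifluoromethoxy member's.

The shifts from B3LYP/def2-SVP to B3LYP-D3(BJ)/def2-SVP are -3.8 kcal/mol (the trifluoromethoxy member) and -4.5 kcal/mol (the hydrogen member); the difference was +7.5 kcal/mol and becomes +6.8 kcal/mol: a change of 0.7 kcal/mol.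

For this class the count runs over 132 pairs, which draw on 95 reactions: 0.8 kcal/mol is the median size of a difference's change, 4.5 kcal/mol that of a reaction energy's shift; in eight pairs out of ten the change is 2.0 kcal/mol or less; a lower member is named at B3LYP/def2-SVP in 95 pairs; at B3LYP-D3(BJ)/def2-SVP that member stays lower in 77, gives way in 1, and the call is too close in 17; that count includes this pair.

For a pair of the class that was not counted, take the difference as it stands at B3LYP/def2-SVP and use that value at B3LYP-D3(BJ)/def2-SVP: eight pairs out of ten stay within 2.0 kcal/mol; the ranking is kept in 77 of 95 ranked pairs; one reaction energy alone shifts by 4.5 kcal/mol in the median, at least double the 0.8 kcal/mol of a difference; the 2.0 kcal/mol reflects how the differences scatter, not how accurate either level is.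

This pair's own difference changes by 0.7 kcal/mol between the two settings, within the rule's 2.0 kcal/mol; and the trifluoromethoxy member keeps the lower reaction energy from B3LYP/def2-SVP to B3LYP-D3(BJ)/def2-SVP.

How often such an estimate holds was counted on some computed cases of the class; for further cases it may hold less often.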